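Note to self: one saddle point, several levels, keep the numbers straight.

Start from `C[C:5]#[C:9][C:2]1([O:1][S:4]C)CCCC1`. C2 is a ring carbon of a cyclopentane and carries O1; O1 is bonded to S4, and S4 carries a methyl group. C2 also carries the alkyne through C9, and C5, the other alkyne carbon, carries a methyl group. The step as drawn: `C[C:5]#[C:9][C:2]1([O:1][S:4]C)CCCC1>>C[C:5](=[C:9]=[C:2]1CCCC1)[S@@:4](C)=[O:1]`. C5-S4 forms and C2-O1 breaks. C9-C2 rises to a double bond, and O1-S4 gains double-bond character. C5-C9 is drawn triple in the reactant and double in the product. The cyclopentane ring is intact on both sides. The step drawn here, read from left to right, is a [2,3]-sigmatropic rearrangement of a propargylic sulfenate to an allenyl sulfoxide.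

At the saddle point the reacting atoms form a ring of five atoms. That saddle point and the minima on both sides were optimised at B3LYP-D3(BJ)/def2-SVP, and each other level in these notes is a single point on those structures. What stays open: how high is the barrier at each level, what is the reaction energy at each level, does its sign stay the same from level to level, and how far does each barrier sit from the one at the geometry's own level?

For everything below, energies are given in electronic energy at B3LYP-D3(BJ)/def2-SVP in the gas phase and a barrier is counted from the reactant at its lowest located minimum, unless something else is named. Starting with the barrier, one set of structures, the saddle point and the minima on both sides as optimised at B3LYP-D3(BJ)/def2-SVP, gives a barrier in electronic energy above the reactant at its lowest located minimum in the gas phase of 19.8 kcal/mol at B3LYP-D3(BJ)/def2-SVP, 18.6 kcal/mol at B3LYP-D3(BJ)/6-31G(d), 14.4 kcal/mol at B3LYP-D3(BJ)/def2-TZVP, 27.4 kcal/mol at M06-2X/6-311+G(d,p), 23.2 kcal/mol at ωB97M-V/def2-TZVP and 27.3 kcal/mol at ωB97X-D/def2-SVP.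

Now the reaction energies. The geometry's own level comes with a 7.8 kcal/mol reaction energy in electronic energy between the reactant and the product, each at its lowest located minimum at B3LYP-D3(BJ)/def2-SVP in the gas phase. The same structures also carry a 4.4 kcal/mol reaction energy in electronic energy between the reactant and the product, each at its lowest located minimum at B3LYP-D3(BJ)/6-31G(d)//B3LYP-D3(BJ)/def2-SVP in the gas phase, and alongside it a -5.4 kcal/mol reaction energy in electronic energy between the reactant and the product, each at its lowest located minimum at B3LYP-D3(BJ)/def2-TZVP//B3LYP-D3(BJ)/def2-SVP in the gas phase. Turning to the other methods, there is a 10.7 kcal/mol reaction energy in electronic energy between the reactant and the product, each at its lowest located minimum at M06-2X/6-311+G(d,p)//B3LYP-D3(BJ)/def2-SVP in the gas phase. Then come a -0.1 kcal/mol reaction energy in electronic energy between the reactant and the product, each at its lowest located minimum at ωB97M-V/def2-TZVP//B3LYP-D3(BJ)/def2-SVP in the gas phase and a 9.7 kcal/mol reaction energy in electronic energy between the reactant and the product, each at its lowest located minimum at ωB97X-D/def2-SVP//B3LYP-D3(BJ)/def2-SVP in the gas phase.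

Now each barrier against the geometry's own level, in the same order of levels. To begin with, going from B3LYP-D3(BJ)/def2-SVP to B3LYP-D3(BJ)/6-31G(d)//B3LYP-D3(BJ)/def2-SVP, in electronic energy in the gas phase, lowers the barrier, counted from the reactant at its lowest located minimum, by 1.2 kcal/mol. Next, going from B3LYP-D3(BJ)/def2-SVP to B3LYP-D3(BJ)/def2-TZVP//B3LYP-D3(BJ)/def2-SVP, in electronic energy in the gas phase, lowers the barrier, counted from the reactant at its lowest located minimum, by 5.4 kcal/mol. For the third level, going from B3LYP-D3(BJ)/def2-SVP to M06-2X/6-311+G(d,p)//B3LYP-D3(BJ)/def2-SVP, in electronic energy in the gas phase, raises the barrier, counted from the reactant at its lowest located minimum, by 7.6 kcal/mol. Then going from B3LYP-D3(BJ)/def2-SVP to ωB97M-V/def2-TZVP//B3LYP-D3(BJ)/def2-SVP, in electronic energy in the gas phase, raises the barrier, counted from the reactant at its lowest located minimum, by 3.4 kcal/mol. Finally, going from B3LYP-D3(BJ)/def2-SVP to ωB97X-D/def2-SVP//B3LYP-D3(BJ)/def2-SVP, in electronic energy in the gas phase, raises the barrier, counted from the reactant at its lowest located minimum, by 7.5 kcal/mol.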